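`CC[C:2]#[N+:8][N-:7]C.C[C:5](C1CC1)=[CH2:1]>>CC[C:2]1=[N:8][N:7](C)[C@@:5](C)(C2CC2)[CH2:1]1`

`CC[C:2]#[N+:8][N-:7]C.CC(=O)[C:5](C)=[CH2:1]>>CC[C:2]1=[N:8][N:7](C)[C@@:5](C)(C(C)=O)[CH2:1]1`

The pair shown is made of two reactions of a single class: each time, from left to right as drawn, a 1,3-dipolar cycloaddition of a nitrile imine to an alkene.

The cyclopropyl member and the acetyl member share one partner on the left-hand side: the nitrile imine, a chain C2, N8, N7 with an ethyl group on C2, a methyl group on N7, a triple bond C2-N8, a formal plus charge on N8 and a formal minus charge on N7. Beside it stands an alkene with a methylene end, C1, double-bonded to C5, and C5 carries a methyl group and the group that varies. On the right-hand side of each reaction stands one molecule with a ring of five atoms: C2, N8, N7, C5, C1. Two bonds are new there, C2-C1 and N7-C5. No link between two atoms is gone altogether. C1-C5 drops to a single bond, C2-N8 is drawn double, and the two formal charges are gone. The one group changed from one member to the other is the group on C5: a cyclopropyl ring in the cyclopropyl member, an acetyl group in the acetyl member, joined through a ring carbon in the one and through the carbonyl carbon in the other. On the left-hand side it stands directly on the double bond C1-C5; on the right-hand side it stands on the ring atom between N7 and C1.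

The level B3LYP-D3(BJ)/def2-SVP and electronic energy are common to the four reaction energies; a reaction energy is, for both members, the difference between the separate, relaxed molecules of the two sides, left-hand side subtracted from right-hand side; the structures of reactants and products were optimised once, in the gas phase, and both media use them; reaction energies are ranked with their signs, the more negative being the lower, and not ranked at 1.0 kcal/mol or less apart.

In the gas phase the reaction energy of the cyclopropyl member is -64.1 kcal/mol and that of the acetyl member -63.6 kcal/mol; neither is named as the lower, since 0.5 kcal/mol is too close to call.

The cyclopropyl member's reaction energy in a conductor-like polarizable continuum model of acetonitrile amounts to -63.0 kcal/mol, the acetyl member's to -61.8 kcal/mol; the two differ by 1.2 kcal/mol, with the cyclopropyl member the lower.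

Subtracting the cyclopropyl member's reaction energy from the acetyl member's gives the energy of a formal exchange: the acetyl member's reaction forwards, the cyclopropyl member's backwards.

Putting the conductor-like model of acetonitrile in place of the gas phase shifts the cyclopropyl member's reaction energy by +1.1 kcal/mol and the acetyl member's by +1.8 kcal/mol; that takes the difference from +0.5 kcal/mol to +1.2 kcal/mol: a change of 0.7 kcal/mol.

For this class the count runs over 178 pairs, which draw on 213 reactions: a pair's difference changes by a median of 0.7 kcal/mol, against 1.2 kcal/mol for a reaction energy alone, both as sizes; in eight pairs out of ten the change is 1.2 kcal/mol or less; ranking is possible in the gas phase for 123 pairs: in the conductor-like model of acetonitrile the ranking comes out the same in 109, opposite in none, too close to call in 14; this pair is one of the pairs counted for the class.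

In the case of one more pair from this class, no correction is applied: the difference in the gas phase is taken over in the conductor-like model of acetonitrile, and eight times out of ten that misses by 1.2 kcal/mol or less; the ranking is kept in 109 of 123 ranked pairs; one reaction energy alone shifts by 1.2 kcal/mol in the median, more than the 0.7 kcal/mol of a difference but short of double; the accuracy of the continuum model is not what these counts test.

The rule, applied to this pair, misses by 0.7 kcal/mol, within the 1.2 kcal/mol allowed; the call is too close in the gas phase; in the conductor-like model of acetonitrile the lower reaction energy belongs to the cyclopropyl member.

How often such an estimate holds was counted on some computed cases of the class; for further cases it may hold less often.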